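A synthetic chemist can read this one as the forecaster did. The forecaster saw the structures and the bonds that change, and it saw no number from the calculation. The reaction as drawn is `c1(Oc2ccc3c(c2)oc(=O)cc3C)c2c(n[c:7]([Cl:6])c1)c(ccc2)OC.Fc1cc[c:1]([O-:4])cc1>>c1[c:1]([O:4][c:7]2nc3c(OC)cccc3c(Oc3cc4oc(=O)cc(C)c4cc3)c2)ccc(c1)F.[Cl-:6]`.

The step is an attack of an anionic nucleophile at an aromatic carbon that bears a halogen.

The substrate carries chlorine on C7, a ring carbon bonded to the ring nitrogen, and the 4-fluorophenoxide carries its negative charge on O4. In this step C7-O4 forms and C7-Cl6 breaks, and chloride is the second product.

The forecaster reasoned that the ring nitrogen would be the only real activator. It thought that chloride would be a good leaving group. It reasoned that the 4-fluorophenoxide would be a delocalised, fairly weak nucleophile. The forecaster argued that in the gas phase the bare anion would be held firmly by the large substrate before reaction. It judged that the anion would have to give up that binding and concentrate charge on the ring at the transition state. It thought that chloride loss should help late in the process. From all this the forecaster guessed a figure for the barrier.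

For the geometry, the forecaster pictured a near-tetrahedral C7 with both partners partly bonded. It expected C7-O4 to be longer than the final ether bond, and it expected C7-Cl6 to be moderately stretched.

Now for the calculation. OrbMol v2 (a neural network potential) provided the coordinates and energies. Gas-phase free energy (298 K, 1 atm, Grimme's treatment of low modes) is meant, counted from the complex of the two partners.

The computation shows a barrier that comes to 11.3 kcal/mol for this step. The blind forecast of 17.0 kcal/mol for the barrier proved 5.7 kcal/mol too high. The step as a whole has a reaction energy that comes to -25.4 kcal/mol between the path's two minima, with the products together as one complex. A single arrangement and conformer of the partners was followed, and a lower one may exist.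

Next come the bonds around C7. Bond orders (Wiberg) and charges are from GFN2-xTB. The saddle point carries a C7-O4 bond order of 0.47 at the saddle point beside a C7-Cl6 bond order of 0.88.

On the oxygen side, the optimised structures have C7-O4 measuring 1.37 Å at the product end and C7-O4 measuring 1.81 Å at the transition state. The guess of 1.85 Å for C7-O4 proved 0.04 Å too long.

Turning to the chlorine, the computed geometries show C7-Cl6 of length 1.74 Å in the path's first minimum and C7-Cl6 measuring 1.80 Å in the transition state. The guess of 2.08 Å for C7-Cl6 lay 0.28 Å too long. The potential imitates ωB97M-V in def2-TZVPD. A fit to DFT on related steps lowered the energy of the saddle point by three tenths of a kcal/mol.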